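We start with what the forecaster has in front of it: the structures, the bonds that change, the level and the medium, and none of the calculation's numbers. We draw the step on the board: `C[N:6]=[CH2:8].[CH2:7]=[CH:5][NH2:4]>>[H]/[C-:7]=[CH:5]/[NH2+:4][N:6](C)[CH3:8]`. Partner A is `[CH2:7]=[CH:5][NH2:4]`, which bears N4, C5, C7 and H7, and partner B is `[CH2:8]=[N:6]C`, which bears N6 and C8.

Let us read the drawing slowly. In partner A the amino nitrogen N4 sits on C5, C5 is double-bonded to C7, and H7 sits on C7. In partner B, N6 carries a methyl group and is double-bonded to C8. Two bonds form, N6-N4 and C8-H7; C7-H7 breaks, and C8-N6 drops to a single bond. As drawn, the product has a formal negative charge on C7 and a formal positive charge on N4, and the double bond between the two carbons of partner A stays in place.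

The forecaster reasoned that this product pairs a poorly stabilised carbanion with a positive nitrogen centre. It judged that to be a very unfavourable place to end up. The forecaster thought the groups on the reacting atoms would offer little help. The forecaster inferred that the transition state should closely resemble so unfavourable a product, which would make it late. A late structure of this kind should have C7-H7 stretched and C8-H7 still somewhat elongated. The forecaster concluded with one figure for the barrier and one length for each of these two bonds.

Now we turn to the calculation, and to the shape of the path: the path has a single stage. For energies we need a convention: the level is ωB97M-V/def2-TZVP//B3LYP-D3(BJ)/def2-SVP in the gas phase and the energies are given in electronic energy, unless something else is named; a barrier is counted from the separated molecules. How high is the saddle point? In the calculation, on the geometries optimised at B3LYP-D3(BJ)/def2-SVP, the saddle point's and those of the minima on both sides, the barrier in electronic energy above the separated molecules in the gas phase comes to 82.7 kcal/mol at B3LYP-D3(BJ)/def2-SVP, 89.7 kcal/mol at M06-2X/def2-TZVP and 89.0 kcal/mol at ωB97M-V/def2-TZVP. The blind forecast of 58.0 kcal/mol for the barrier in electronic energy above the separated molecules at ωB97M-V/def2-TZVP//B3LYP-D3(BJ)/def2-SVP in the gas phase was 31.0 kcal/mol too low.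

Next comes the geometry of that saddle point, beginning with the hydrogen in transit. The bond that H7 leaves starts with C7-H7 measuring 1.09 Å at the reactant end of the path, and the saddle point shows C7-H7 measuring 1.80 Å at the transition state. The forecast of 1.45 Å for C7-H7 was 0.35 Å too short. On the receiving carbon we write down C8-H7 measuring 1.11 Å at the product end of the path and then C8-H7 measuring 1.18 Å at the transition state. The forecast of 1.30 Å for C8-H7 was 0.12 Å too long. The link between the two nitrogens shows N6-N4 measuring 1.84 Å and N6-N4 measuring 1.46 Å at the product end of the path.

How far have the bonds come? By bond order is meant the Wiberg bond order in the IAO basis, by charge the IAO charge, at B3LYP-D3(BJ)/def2-SVP. The saddle point carries a C8-H7 bond order of 0.74 at the transition state, an N6-N4 bond order of 0.57 and a C7-H7 bond order of 0.19. The two bonds that shift in order show a C8-N6 bond order of 1.14 and an N4-C5 bond order of 1.11. C8-H7 has covered 78% of the way to its product bond order, and N6-N4 has covered 59% of the way to its product bond order. C7-H7 has covered 80% of the way to its product bond order. At the transition state, N6-N4 is less advanced than C8-H7, and along the path C7-H7 and C8-H7 change together.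

We add the orbitals to the board: the gap from the HOMO of partner A to the LUMO of partner B at B3LYP-D3(BJ)/def2-SVP, 5.3 eV, is smaller than the gap from the HOMO of partner B to the LUMO of partner A at B3LYP-D3(BJ)/def2-SVP, 8.0 eV. Across the pair of molecules, partner A has given up 0.13 e of charge at the transition state, and partner B has taken up 0.13 e of charge at the transition state.

One question remains, the look of the saddle point as a whole. On average the three forming and breaking bonds stand at 72% of their change in bond order at the transition state, with a synchronicity of 0.91 at the transition state. The blind forecast that the transition state would be late holds: the transition state is late.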